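Notes to self, starting from the drawing: `CO[C@@H:5]1[C:9](=O)[CH:4]=[C:8]1c1ccco1>>CO/[CH:5]=[C:8](/c1ccco1)[CH:4]=[C:9]=O`. C5 carries the methoxy group and one hydrogen, and it is the one stereocentre of the reactant, `CO[C@@H:5]1[C:9](=O)[CH:4]=[C:8]1c1ccco1`. C8, a ring neighbour of C5, carries the furan ring, attached through the furan carbon next to the furan oxygen. C9, the other ring neighbour of C5, is the ketone carbon. C4 carries one hydrogen and is double-bonded to C8.

The reactant is a four-membered carbon ring holding one ketone and one double bond. Going round it: C5 to C9, C9 to C4, C4 to C8, C8 back to C5. So the methoxy and furan groups stand on adjacent ring atoms, and the methoxy-bearing carbon also touches the ketone carbon.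

C9-C5 breaks, and the ring opens there. It is the one bond that breaks, and no new bond forms between atoms that were apart. C9-C4 rises to a double bond, C8-C5 rises to a double bond, and C4-C8 drops to a single bond.

The product, `CO/[CH:5]=[C:8](/c1ccco1)[CH:4]=[C:9]=O`, is an open chain and an isomer of the reactant. The methoxy group stays on C5, which keeps its hydrogen and is now the end of an enol ether. The furan ring stays on C8, now the branch point of the chain, bonded to C5, C4 and the furan carbon. C4 keeps its hydrogen. The ketone oxygen stays on C9, which is now the central carbon of a ketene. C5 has stopped being a stereocentre. As drawn, the methoxy group and the furan ring stand on opposite sides of the new double bond at C5, and the methoxy group shares its side with C4.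

For this reaction's class there is a card, counted over 59 reactions that we computed ourselves; as drawn, each is an electrocyclic ring opening of a cyclobutenone to a vinylketene, and each has a path that joins its two ends; all of them are computed here along the path that forms the new stereogenic double bond in the (E) form, and have an aryl or hetaryl group as their varied group. A barrier counts from the minimum at the reactant end of the path; all energies are electronic, at ωB97M-V/def2-TZVP//B3LYP-D3(BJ)/def2-SVP in the gas phase. On the card the middle eight tenths of the barriers run from 24.1 kcal/mol to 37.2 kcal/mol, around a median of 29.2 kcal/mol. As an estimate for a member left out, the median of the others has a mean absolute error of 4.5 kcal/mol; for 20% of the members it lies within two kcal/mol. For this reaction the estimate, the median of the other members, is 29.1 kcal/mol. Computed for this reaction itself, the barrier is 36.5 kcal/mol. Among the card's barriers this one lies inside the span that holds eight of ten. The estimate came out 7.4 kcal/mol too low, a miss larger than the card's mean error of 4.5 kcal/mol. At the saddle point, C9-C5 measures 2.11 Å to 2.17 Å in eight of ten of the card's reactions, 2.13 Å by the card's estimate and 2.13 Å in the calculation. As judged by how far its bonds have changed, the saddle point is central.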